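The bonds to be made and broken can be read from the labelled reaction `[CH:9]#[N+:5][NH-:1].COc1ccc([C:7]#[CH:6])cc1>>COc1ccc(-[c:7]2[cH:9][n:5][nH:1][cH:6]2)cc1`. As drawn, from left to right, this step is a 1,3-dipolar cycloaddition of a nitrile imine to an alkyne. Two bonds form, C9-C7 and N1-C6, and each joins an atom of one reactant to an atom of the other. On the left stands the nitrile imine, an open chain of three heavy atoms: C9 carries one hydrogen and is triple-bonded to N5, N5 bears a formal positive charge and is singly bonded to N1, and N1 carries one hydrogen and a formal negative charge. Its partner is a terminal alkyne: C6 carries one hydrogen, C7 carries a benzene ring, and a methoxy group stands para to C7 on that ring. On the right stands a single neutral molecule, a pyrazole whose five ring atoms run C7, C9, N5, N1, C6, with the para-methoxyphenyl group on C7. Of the reacting atoms, C7 is the one that bears a carbon substituent. C9-N5 and C7-C6, drawn triple on the left, stand as ring bonds on the right. The formal charges on N5 and N1 are absent from the product. Reaction energies are differences between the separate, relaxed molecules of the two sides; the energies are electronic, in the gas phase; one set of geometries, optimised at B3LYP-D3(BJ)/def2-SVP, serves both levels. This step's reaction energy is -108.3 kcal/mol at B3LYP-D3(BJ)/def2-SVP and -100.1 kcal/mol at B3LYP-D3(BJ)/def2-TZVP: the reaction energy shifts by +8.2 kcal/mol. Over 384 counted steps of this class, the median shift is +8.7 kcal/mol and eight of ten fall between +7.9 kcal/mol and +10.2 kcal/mol; among those counted, this step lies inside that span. For a further step of this class, the class's rule gives its reaction energy at B3LYP-D3(BJ)/def2-TZVP as the one at B3LYP-D3(BJ)/def2-SVP plus 8.7 kcal/mol; the margin is 1.5 kcal/mol (how far the span above reaches from its median); that margin is on the change of level alone. On this step: -108.3 kcal/mol plus 8.7 kcal/mol gives -99.6 kcal/mol, where B3LYP-D3(BJ)/def2-TZVP gives -100.1 kcal/mol; 0.5 kcal/mol apart, inside the margin.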